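`[H]/N=C/[N:9]([CH:3]=[O:7])[CH3:6]`

As drawn, the reacting atoms gather around one tertiary nitrogen: N9 bears the methyl group C6, the formyl group of C3 and O7, and a third substituent, an imine carbon that carries one hydrogen and is double-bonded to a nitrogen with a hydrogen of its own. The reaction is `[H]/N=C/[N:9]([CH:3]=[O:7])[CH3:6]>>[H]/N=C/[N:9]=[CH:3]/[O:7][CH3:6]`.

In this step, as in every member of its class, a carbon-oxygen bond forms, a carbon-nitrogen bond breaks, a carbon-nitrogen single bond becomes a double bond and a carbon-oxygen double bond becomes a single bond; the members are steps that start from one molecule, all from two public data sets and recomputed here. The sorting looks at the changing bonds and at which of them share an atom, at nothing beyond in the molecule; the members hold up to 10 non-hydrogen atoms.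

The reactant is an open-chain formamide with six non-hydrogen atoms, and no atom on either side of the arrow carries a formal charge. The migrating group is the methyl group on C6, with its three hydrogens; the atom that receives it, O7, is joined to N9 through C3. C3, between them, bears one hydrogen. The new bond C6-O7 forms at the formyl oxygen, and C6-N9 breaks at the nitrogen. N9-C3 rises to a double bond, and C3-O7 drops to a single bond. At the saddle point C6, N9, C3 and O7 make up a ring of four atoms. The product is an open chain with a methoxy group on C3, and N9 is now a two-coordinate imine nitrogen between C3 and the imine carbon.

The geometries come from B3LYP-D3(BJ)/def2-SVP; the barriers, electronic energies in the gas phase, count from the minimum at the reactant end of the path. +1.4 kcal/mol: by so much this step's barrier moves from B3LYP-D3(BJ)/def2-SVP, 75.7 kcal/mol, to ωB97M-V/def2-TZVP, 77.1 kcal/mol. Of its class 122 steps are computed alike: for them that move has a median of -1.3 kcal/mol, and eight of ten lie between -2.6 kcal/mol and +2.0 kcal/mol: this step lies inside that span. The class moves by -1.3 kcal/mol in the median, by less than its allowance; on a single step the median may help or not; for a next step computed alike expect the barrier at ωB97M-V/def2-TZVP within 3.3 kcal/mol of its barrier at B3LYP-D3(BJ)/def2-SVP plus the class's median: the sum lay that near in eight of ten or more of the steps counted. If nothing is added, this step's barrier at B3LYP-D3(BJ)/def2-SVP is 1.4 kcal/mol off the one at ωB97M-V/def2-TZVP; the sum with the median, 74.4 kcal/mol, is 2.7 kcal/mol off, within the allowance; on this step the median added makes the miss larger, not smaller. This step is one of the 122 steps counted.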